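`C[C:1]#[N+:5][CH2-:9].COC(=O)C[C:2](C)=[CH2:4]>>COC(=O)C[C@@:2]1(C)[CH2:9][N:5]=[C:1](C)[CH2:4]1`

`C[C:1]#[N+:5][CH2-:9].C[C:2](Oc1ccccc1)=[CH2:4]>>C[C:1]1=[N:5][CH2:9][C@:2](C)(Oc2ccccc2)[CH2:4]1`

The two reactions drawn here belong to one class: read from left to right, each is a 1,3-dipolar cycloaddition of a nitrile ylide to an alkene.

The single change between the two reactions lies on C2 of the alkene. In the (methoxycarbonyl)methyl member, C2 carries a methylene carbon that leads on to a methyl ester group; in the phenoxy member, C2 carries an oxygen atom joined to a benzene ring. This group stands directly on an atom that gains a bond, and C2 bears a methyl group in both members as well. The other partner is the same in both: the nitrile ylide, a chain of C1, N5 and C9, with a methyl group on C1, a formal positive charge on N5 and a formal negative charge on the methylene carbon C9. The alkene's second carbon is its unsubstituted methylene end, C4. In both members C1-C4 forms and C9-C2 forms, while C4-C2 drops to a single bond and C1-N5 to a double bond; no atom leaves either partner. Each product is a five-membered ring of four carbons and one nitrogen, with a carbon-nitrogen double bond in the ring. There the ring carbon C2 holds the methyl group and the changed group, and C1 keeps its methyl group.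

Which barrier is the lower is said only for gaps over 1.0 kcal/mol; either member's barrier starts from the separated molecules; the energies at both levels rest on the geometries optimised at B3LYP-D3(BJ)/def2-SVP; the numbers compared are electronic energies in the gas phase.

At B3LYP-D3(BJ)/def2-SVP the barrier is 5.1 kcal/mol for the (methoxycarbonyl)methyl member and 7.3 kcal/mol for the phenoxy member, a gap of 2.2 kcal/mol with the (methoxycarbonyl)methyl member as the lower.

The (methoxycarbonyl)methyl member's barrier stands at 7.1 kcal/mol and the phenoxy member's at 9.9 kcal/mol at B3LYP-D3(BJ)/def2-TZVP: the two lie 2.8 kcal/mol apart, and the (methoxycarbonyl)methyl member has the lower barrier.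

With the change of level the (methoxycarbonyl)methyl member's barrier moves by +2.0 kcal/mol and the phenoxy member's by +2.6 kcal/mol; the gap, the phenoxy member's barrier less the (methoxycarbonyl)methyl member's, goes from +2.2 kcal/mol to +2.8 kcal/mol: a move of 0.6 kcal/mol.

Across 84 counted pairs of 96 reactions in this class, barriers move by 1.8 kcal/mol in the median, gaps by 0.2 kcal/mol, each taken without its sign; in eight of ten pairs the gap moves by 0.6 kcal/mol at most; where the gap is called at B3LYP-D3(BJ)/def2-SVP, in 57 pairs, the order holds at B3LYP-D3(BJ)/def2-TZVP in 55, turns in none and is too close to call in 2; this pair is one of those counted.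

When a further pair of the class is taken up, the gap at B3LYP-D3(BJ)/def2-TZVP is estimated as the gap at B3LYP-D3(BJ)/def2-SVP, plus or minus 0.6 kcal/mol in eight cases of ten; a single barrier is another matter: its median move, 1.8 kcal/mol, is at least twice the gap's, 0.2 kcal/mol; the 0.6 kcal/mol comes from the spread of the gaps' moves and says nothing of the error of either level.

This pair's own move of the gap, 0.6 kcal/mol, lies within the 0.6 kcal/mol that covers eight cases of ten; the pair's order holds: the (methoxycarbonyl)methyl member has the lower barrier at B3LYP-D3(BJ)/def2-SVP and at B3LYP-D3(BJ)/def2-TZVP.

How often such an estimate holds was counted on some computed cases of the class; for further cases it may hold less often.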